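A: The problem is this reaction: `C1[CH2:8][CH2:5][CH:3]1[O+:2]=[CH-:7]>>C1[CH2:8][CH:3]1[CH2:5][CH:7]=[O:2]`. How high is the barrier above the reactant, and what is the reaction energy? The convention for the answer stands next.

Bond orders (Wiberg, IAO basis) and IAO charges are ours, at B3LYP-D3(BJ)/def2-SVP on the geometries of the data set of Grambow, Pattanaik and Green, as is any energy named at that level. The saddle point and the energies at B97-D3/def2-mSVP are that set's own: electronic energies in the gas phase, each side as the set optimised it. The set checked that the motion of the imaginary mode fits the bonds that change, and it reports no path followed down from the saddle point. In the set the step runs the other way round, from the side told here as the product; the barrier at the set's level is counted from the set's own energies of the saddle point and of the side told here as the reactant.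

B: Read me the structures.

A: In the reactant C3 belongs to a four-membered carbon ring and carries O2, which is drawn with a positive charge and doubly bonded to C7, drawn with a negative charge. In the product C3 sits in a three-membered ring, and C5 is a methylene group between that ring and the aldehyde carbon C7.

B: So which bonds change?

A: O2-C3 breaks and C5-C8 breaks. C7-C5 forms and C3-C8 forms. C5 is cut out of the ring and handed to C7, and the ring closes again over C3 and C8.

B: What kind of transition state holds four such changes?

A: The reacting atoms form a ring of five atoms there. The optimised saddle point has lengths of 1.95 Å for C5-C8 and 2.03 Å for O2-C3 and 2.30 Å for C7-C5 and 1.90 Å for C3-C8 at the transition state, with a single imaginary frequency of 742i cm-1.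

B: How far has each bond come in that picture?

A: For the breaking bonds, O2-C3 has made 60% of its change in bond order at the transition state, and C5-C8 has made 45% of its change in bond order. For the forming ones, C3-C8 has made 35% of its change in bond order, and C7-C5 has made 28% of its change in bond order.

B: Which comparisons does the calculation allow?

A: At the transition state, O2-C3 is further along than C7-C5, and at the transition state, O2-C3 is further along than C3-C8. Also, at the transition state, C7-C5 is less advanced than C5-C8.

B: And overall, where does the saddle point lie?

A: On average the four forming and breaking bonds stand at 42% of their change in bond order at the transition state, and the saddle point is central.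

B: What of the carbon-oxygen bond that stays?

A: The computed picture has O2-C7 with a bond order of 1.84 at the transition state.

B: Now, how high is the climb?

A: The calculation finds a 37.1 kcal/mol barrier above the reactant.

B: And the energy between the two sides?

A: It comes out as a -61.6 kcal/mol reaction energy.

B: The way back?

A: There stands a reverse barrier above the product that comes to 98.6 kcal/mol.

Answer: a barrier of 37.1 kcal/mol above the reactant at B97-D3/def2-mSVP; a reaction energy of -61.6 kcal/mol at B97-D3/def2-mSVP.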